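`C[N:1]1[C:3](=O)[CH2:8][C@:5]1(C)c1cccc(C(F)(F)F)c1`

The ring of the reactant holds four atoms: N1, C3, C8 and C5. N1 carries a methyl group and is bonded to the carbonyl carbon C3. C8 is a methylene group that links C3 to C5. C5 carries a methyl group and a phenyl ring with a trifluoromethyl group in the meta position. As drawn, the step is `C[N:1]1[C:3](=O)[CH2:8][C@:5]1(C)c1cccc(C(F)(F)F)c1>>C[N:1]=[C:3]=O.C[C:5](c1cccc(C(F)(F)F)c1)=[CH2:8]`. The step drawn here, read from left to right, is a [2+2] cycloreversion of a beta-lactam to an alkene and an isocyanate. Two bonds break as drawn: C8-C3 and C5-N1. The ring thus opens into two molecules. N1 and C3 end up in the isocyanate, where N1 keeps its methyl group and C3 keeps its oxygen. C5 and C8 end up in the alkene, where C5 keeps its methyl group and its aryl ring and C8 is a methylene end. C8-C5 rises to a double bond in the alkene, and N1-C3 rises to a double bond in the isocyanate.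

The saddle point and the minima on both sides were optimised at B3LYP-D3(BJ)/def2-SVP, the geometry's own level; every other level named here is a single point on those structures. How high is the barrier at the geometry's own level? What happens to that number at each of the other levels? Energies are given in electronic energy at B3LYP-D3(BJ)/def2-SVP in the gas phase and a barrier is counted from the reactant at its lowest located minimum, unless something else is named. Of the other levels, B3LYP-D3(BJ)/6-31G(d) comes first, then M06-2X/6-31G(d) on that same basis set, then PBE0-D3(BJ)/def2-SVP on the basis set of the geometry's own level.

For the first of these, in electronic energy in the gas phase, the change from B3LYP-D3(BJ)/def2-SVP to B3LYP-D3(BJ)/6-31G(d)//B3LYP-D3(BJ)/def2-SVP lowers the barrier, counted from the reactant at its lowest located minimum, by 2.5 kcal/mol. With the second, in electronic energy in the gas phase, the change from B3LYP-D3(BJ)/def2-SVP to M06-2X/6-31G(d)//B3LYP-D3(BJ)/def2-SVP raises the barrier, counted from the reactant at its lowest located minimum, by 6.6 kcal/mol. With the third, in electronic energy in the gas phase, the change from B3LYP-D3(BJ)/def2-SVP to PBE0-D3(BJ)/def2-SVP//B3LYP-D3(BJ)/def2-SVP raises the barrier, counted from the reactant at its lowest located minimum, by 6.5 kcal/mol.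

Now the barriers themselves. The geometry's own level places the step at a barrier of 46.3 kcal/mol in electronic energy above the reactant at its lowest located minimum at B3LYP-D3(BJ)/def2-SVP in the gas phase. The first single point yields a barrier of 43.8 kcal/mol in electronic energy above the reactant at its lowest located minimum at B3LYP-D3(BJ)/6-31G(d)//B3LYP-D3(BJ)/def2-SVP in the gas phase. Next comes a barrier of 52.9 kcal/mol in electronic energy above the reactant at its lowest located minimum at M06-2X/6-31G(d)//B3LYP-D3(BJ)/def2-SVP in the gas phase. The third single point yields a barrier of 52.8 kcal/mol in electronic energy above the reactant at its lowest located minimum at PBE0-D3(BJ)/def2-SVP//B3LYP-D3(BJ)/def2-SVP in the gas phase.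

What energy separates the two sides of the step? The levels are taken in the same order. The geometry's own level returns a reaction energy that comes to 17.9 kcal/mol in electronic energy between the separate, relaxed molecules of the two sides at B3LYP-D3(BJ)/def2-SVP in the gas phase. The first single point yields a reaction energy that comes to 18.2 kcal/mol in electronic energy between the separate, relaxed molecules of the two sides at B3LYP-D3(BJ)/6-31G(d)//B3LYP-D3(BJ)/def2-SVP in the gas phase. Next comes a reaction energy that comes to 21.6 kcal/mol in electronic energy between the separate, relaxed molecules of the two sides at M06-2X/6-31G(d)//B3LYP-D3(BJ)/def2-SVP in the gas phase. The third single point yields a reaction energy that comes to 26.6 kcal/mol in electronic energy between the separate, relaxed molecules of the two sides at PBE0-D3(BJ)/def2-SVP//B3LYP-D3(BJ)/def2-SVP in the gas phase.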